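Study note, read off the drawing: `COC(=O)[CH:2]=[N+:8]=[N-:1].C/[CH:3]=[N:6]/C>>COC(=O)[C@H:2]1[N:8]=[N:1][N:6](C)[C@H:3]1C`. On the diazo side, C2 bears the methyl ester group and one hydrogen; on the imine side, C3 bears a methyl group and one hydrogen, and N6 bears a methyl group.

As drawn, from left to right, this step is a 1,3-dipolar cycloaddition of a diazo compound to an imine.

The left-hand molecule, `COC(=O)[CH:2]=[N+:8]=[N-:1]`, is methyl diazoacetate. Its chain of reacting atoms runs C2, N8, N1: C2 is double-bonded to N8, and N8 is double-bonded to N1. N8 carries the formal positive charge and the terminal N1 carries the formal negative charge. The carbonyl carbon of the ester group is attached directly to C2. The partner, `C/[CH:3]=[N:6]/C`, is an imine with no formal charges, and its reacting bond is the double bond C3-N6.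

Two bonds form, both between the two molecules. C2-C3 forms between the diazo carbon and the imine carbon. N1-N6 forms between the terminal nitrogen and the imine nitrogen. C2-N8 drops to a single bond, and C3-N6 drops to a single bond. N8-N1 is drawn as a double bond on both sides of the arrow. No atom leaves: all the atoms of both molecules are present on the right-hand side.

What is new in `COC(=O)[C@H:2]1[N:8]=[N:1][N:6](C)[C@H:3]1C` is a five-membered ring of C2, C3, N6, N1 and N8, with its three nitrogens in a row. Beside its ring bonds, C2 now bears the ester group and one hydrogen, C3 a methyl group and one hydrogen, and N6 a methyl group. N8 and N1 carry no formal charge, and C2 and C3 are drawn as stereocentres.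

Both barriers are electronic energies in the gas phase, counted from the separated molecules, on geometries from B3LYP-D3(BJ)/def2-SVP. This step's barrier is 29.1 kcal/mol at B3LYP/def2-SVP and 20.7 kcal/mol at B3LYP-D3(BJ)/def2-SVP: it moves by -8.4 kcal/mol. The class's own record, 54 steps computed alike: a median move of -8.5 kcal/mol, eight of ten from -10.2 kcal/mol to -6.6 kcal/mol: this step lies inside that span. What to allow for on a next step of this class computed alike: 1.9 kcal/mol around the barrier at B3LYP/def2-SVP with the class's median added, as in eight of ten or more of these steps. For this step too the sum came within the allowance: 20.6 kcal/mol, 0.1 kcal/mol from its barrier at B3LYP-D3(BJ)/def2-SVP; without the median added the miss is 8.4 kcal/mol; this step is one of the 54 steps counted.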